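In `FC(F)(F)[C:5]#[N+:4][S-:9].COC(=O)[C:7]#[C:3]C(F)(F)F>>COC(=O)[c:7]1[s:9][n:4][c:5](C(F)(F)F)[c:3]1C(F)(F)F`, a trifluoromethyl group sits on C5 next to N4, and S9 stands at the far end of the chain. On the alkyne, C3 carries a second trifluoromethyl group and C7 carries the ester group. C5-C3 forms and S9-C7 forms. The product is a five-membered ring bearing both trifluoromethyl groups and the ester group.

As drawn, from left to right, this step is a 1,3-dipolar cycloaddition of a nitrile sulfide to an alkyne.

From the structures, the trifluoromethyl group on C5 should lower the frontier orbitals of the dipole and make it electrophilic. The alkyne, with its two groups, should be electron-poor as well. Two such partners would be mismatched, so the orbital interaction should be weaker and the barrier somewhat higher than for an electron-rich alkyne. The forecaster reasoned that the dipole was fragile and high in energy with a weak nitrogen-sulfur bond, and it expected the addition to be facile all the same. The forecaster expected the two trifluoromethyl groups on neighbouring ring atoms to cost some energy in both barrier and product. The forecaster reasoned that exchanging a triple bond and a weak dipole for a ring with two strong new sigma bonds should be strongly exothermic.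

For the numbers, unless something else is named, an energy here is an electronic energy at ωB97M-V/def2-TZVP on geometries from B3LYP-D3(BJ)/def2-SVP in the gas phase, and a barrier is counted from the separated molecules. The calculation gives a 3.9 kcal/mol barrier in electronic energy above the separated molecules at ωB97M-V/def2-TZVP//B3LYP-D3(BJ)/def2-SVP in the gas phase. The blind forecast of 11.0 kcal/mol for the barrier in electronic energy above the separated molecules at ωB97M-V/def2-TZVP//B3LYP-D3(BJ)/def2-SVP in the gas phase lies 7.1 kcal/mol over the calculated value.

Zero-point energy enters first, with a 4.5 kcal/mol barrier in electronic energy with zero-point energy above the separated molecules at ωB97M-V/def2-TZVP//B3LYP-D3(BJ)/def2-SVP in the gas phase as the result. The enthalpy of the same saddle point comes to a 4.2 kcal/mol barrier in enthalpy above the separated molecules at ωB97M-V/def2-TZVP//B3LYP-D3(BJ)/def2-SVP in the gas phase. Free energy is the next kind, and here the saddle point stands at a 19.1 kcal/mol barrier in free energy (harmonic, 1 atm) above the separated molecules at ωB97M-V/def2-TZVP//B3LYP-D3(BJ)/def2-SVP in the gas phase. Going from electronic energy to free energy (harmonic, 1 atm) at B3LYP-D3(BJ)/def2-SVP in the gas phase raises the barrier, counted from the separated molecules, by 15.2 kcal/mol.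

The treatment of low modes after Grimme gives each vibration an entropy between that of a harmonic oscillator and that of a free rotor, closer to the rotor the softer the vibration, and it leaves zero-point energy and enthalpy harmonic. With that treatment the count comes to an 18.9 kcal/mol barrier in free energy (low modes after Grimme, 1 atm) above the separated molecules at ωB97M-V/def2-TZVP//B3LYP-D3(BJ)/def2-SVP in the gas phase. The standard state is the remaining choice. Harmonic modes in the other standard state give a 17.2 kcal/mol barrier in free energy (harmonic, 1 M) above the separated molecules at ωB97M-V/def2-TZVP//B3LYP-D3(BJ)/def2-SVP in the gas phase. Grimme's low modes in that state give a 17.0 kcal/mol barrier in free energy (low modes after Grimme, 1 M) above the separated molecules at ωB97M-V/def2-TZVP//B3LYP-D3(BJ)/def2-SVP in the gas phase.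

The step ends with a reaction energy of -98.3 kcal/mol in electronic energy between the minima at the two ends of the path at ωB97M-V/def2-TZVP//B3LYP-D3(BJ)/def2-SVP in the gas phase. The same two minima show a reaction energy of -87.8 kcal/mol in electronic energy between the minima at the two ends of the path at B3LYP-D3(BJ)/def2-SVP in the gas phase. The two sides have a reaction energy of -101.2 kcal/mol in electronic energy between the separate, relaxed molecules of the two sides at ωB97M-V/def2-TZVP//B3LYP-D3(BJ)/def2-SVP in the gas phase. The blind forecast of -66.0 kcal/mol for the reaction energy in electronic energy between the separate, relaxed molecules of the two sides at ωB97M-V/def2-TZVP//B3LYP-D3(BJ)/def2-SVP in the gas phase lies 35.2 kcal/mol over the calculated value.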